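The bonds that have to be made and broken are read off the labelled reaction `[H]/N=[CH:6]\[CH:9]=[C:2](/N)O>>N=[C:6]=[CH:9][CH:2](N)O`. A carbon-hydrogen bond forms, a carbon-hydrogen bond breaks, a carbon-carbon single bond becomes a double bond and a carbon-carbon double bond becomes a single bond: this step and the other members of its class, steps that start from one molecule, taken from a public data set and computed anew, share this pattern of bonds. Of a structure only the changing bonds, and which of them have an atom in common, decide on membership; 8 non-hydrogen atoms is the largest member's size.

The reactant is an open chain of three carbons, C6, C9 and C2, with a nitrogen at the C6 end. C6 is an imine carbon: it carries H6, a double bond to a nitrogen that bears one hydrogen, and a single bond to C9. C9 bears one hydrogen and is joined to C2 by a double bond. C2 carries an amino group and a hydroxyl group. H6 is the atom that changes its partner: C6-H6 breaks and C2-H6 forms. C2 and C6 are both bonded to C9, and the hydrogen passes between these two outer carbons of the chain. At the saddle point the reacting atoms C2, C9, C6 and H6 form a ring of four atoms. In the same step C9-C6 rises to a double bond and C2-C9 drops to a single bond. The product is a ketenimine, in which C6, stripped of hydrogen, has double bonds to nitrogen and to C9, and C2 carries the former H6, the amino group, the hydroxyl group and C9 on four single bonds.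

Both barriers count from the minimum at the reactant end of the path, at B3LYP-D3(BJ)/def2-SVP, with geometries and harmonic frequencies of that level, as an ideal gas at 298.15 K and 1 atm; in this class one molecule passes through the saddle point. The Gibbs free energy of activation is the electronic barrier plus the changes in zero-point energy and thermal enthalpy, plus the entropy term, which is minus the temperature times the change in entropy. This step's barrier is 73.1 kcal/mol in electronic energy and 69.3 kcal/mol in free energy: a correction of -3.8 kcal/mol. -3.8 kcal/mol is the median correction over 194 of the class's steps, and -4.5 kcal/mol to -2.9 kcal/mol holds four in five of them; the step told here lies inside that range. With 3.8 kcal/mol taken off, the electronic barrier met the barrier in free energy within 0.9 kcal/mol in at least four of five counted steps; the same serves for a further step of the class. Here: 69.3 kcal/mol with the median correction, 69.3 kcal/mol by the calculation: 0.0 kcal/mol apart, inside the margin.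

How often such an estimate holds was counted on some computed cases of the class; for further cases it may hold less often.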